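Look at this step with me: `COC(=O)[c:2]1c(=O)o[cH:8][cH:5][cH:3]1.c1cc([CH:1]=[CH2:6])co1>>COC(=O)[C@:2]12C(=O)O[C@H:8]([CH:5]=[CH:3]1)[C@@H:1](c1ccoc1)[CH2:6]2`. First, the forecaster thought that the ester group and the lactone carbonyl should drain electron density out of the pyrone ring.

As drawn, from left to right, this step is a Diels-Alder reaction of a 2-pyrone with an alkene. Partner A is `COC(=O)[c:2]1[cH:3][cH:5][cH:8]oc1=O`, which bears C2, C3, C5 and C8, and partner B is `[CH2:6]=[CH:1]c1ccoc1`, which bears C1 and C6.

Now read the drawing. C2 carries the ester group and is bonded to the lactone carbonyl carbon. C8 is bonded to the ring oxygen. In partner B, C1 carries the furan ring and C6 is the terminal methylene. Two bonds form, C2-C6 and C8-C1, and the product is bicyclic. C3-C5 rises to a double bond, and C2-C3, C5-C8 and C6-C1 drop to single bonds.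

What did the forecaster make of the two new bonds? It reasoned that the furan ring would push density into the vinyl group and concentrate it on C6. The forecaster expected C2 to be poor in electrons in particular, but that was a mistake: the carbonyl groups on C2 make the far end of the diene, C8, the electrophilic one. On that mistaken premise, the first and strongest interaction should be the one between C2 and C6, and that bond should be well advanced at the transition state. The bond between C8 and C1 should lag far behind. The forecaster argued that positive character building on the furan-bearing carbon would spread into the furan ring. That carbon should therefore stay far from its partner.

What about the height of the climb? The pyrone would have to give up part of its delocalization, and that should add to the cost. The match between the two partners should take some of that cost away again. The forecaster reasoned that these two effects would offset each other in part.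

And the look of the transition state? With one bond advanced and the other still long, the transition state should sit early on the path toward product.

Now the calculation, one question at a time. How long is the bond at the ester-bearing carbon? The path finishes with C2-C6 measuring 1.57 Å at the product end of the path, and the saddle point has C2-C6 measuring 2.17 Å at the transition state. The forecast of 2.15 Å for C2-C6 is 0.02 Å shorter than the calculated value and counts as a hit.

Now the bond at the carbon beside the ring oxygen. The path finishes with C8-C1 measuring 1.55 Å at the product end of the path, and the saddle point has C8-C1 measuring 2.19 Å at the transition state. Regarding this distance, the forecast of 2.65 Å for C8-C1 is 0.46 Å longer than the calculated value.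

You need one convention for the next questions: charges are IAO charges and bond orders are Wiberg bond orders in the IAO basis, at B3LYP-D3(BJ)/def2-SVP. How far have the two new bonds come? The bond order of C2-C6 at the transition state, 0.41, and that of C8-C1, 0.39, are about the same. C2-C6 stands at 43% of its change in bond order at the transition state, and C8-C1 stands at 40% of its change in bond order. The two forming bonds have made 42% of their change in bond order on average. As to the place of the saddle point on the path, the blind forecast that the transition state would be early does not hold: the transition state is central.

What does the motion at that point look like? The saddle point has a single imaginary frequency of 487i cm-1. Of the stretching of the two forming bonds in the imaginary mode, C2-C6 makes up 43%, and of the stretching of the two forming bonds in the imaginary mode, C8-C1 makes up 57%. Along the path C2-C6 and C8-C1 change together, and the path runs in one stage. The calculation also gives a synchronicity of 0.96 at the transition state.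

Turn now to the bonds of the ring. At the saddle point you find a bond order of 1.54 for C3-C5 at the transition state, a bond order of 1.27 for C2-C3 and a bond order of 1.32 for C5-C8. The vinyl unit of partner B shows a bond order of 1.40 for C6-C1.

Has charge moved between the molecules? Partner A has taken up 0.07 e of charge at the transition state, and partner B has given up 0.07 e of charge at the transition state. Compare two of the reacting carbons, each at both points. Partner A opens the path with a charge of -0.13 e on C2 at the reactant end of the path and reaches a charge of -0.10 e on C2 at the transition state. Partner B opens it with a charge of -0.29 e on C6 at the reactant end of the path and reaches a charge of -0.24 e on C6 at the transition state.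

Energies come last, and here are their ground rules: unless something else is named, an energy here is an electronic energy at ωB97M-V/def2-TZVP on geometries from B3LYP-D3(BJ)/def2-SVP in the gas phase, and a barrier is counted from the separated molecules. What does the whole step deliver? The balance is a reaction energy of -30.1 kcal/mol in electronic energy between the separate, relaxed molecules of the two sides at ωB97M-V/def2-TZVP//B3LYP-D3(BJ)/def2-SVP in the gas phase. Does a continuum medium matter? Going from the gas phase to the SMD (solvation model based on density) continuum model of toluene at B3LYP-D3(BJ)/def2-SVP, in electronic energy, moves the barrier, counted from the separated molecules, by 0.9 kcal/mol, which counts as about the same. Going from the gas phase to a conductor-like polarizable continuum model of acetonitrile at B3LYP-D3(BJ)/def2-SVP, in electronic energy, raises the barrier, counted from the separated molecules, by 1.4 kcal/mol. Now the climb itself: the barrier in electronic energy above the separated molecules in the gas phase, always with the saddle point and the minima on both sides as optimised at B3LYP-D3(BJ)/def2-SVP, comes to 15.5 kcal/mol at B3LYP-D3(BJ)/def2-SVP, 27.8 kcal/mol at B3LYP/6-31G(d), 17.1 kcal/mol at M06-2X/6-311+G(d,p), 20.6 kcal/mol at ωB97X-D/6-311+G(d,p) and 19.7 kcal/mol at ωB97M-V/def2-TZVP. The blind forecast of 21.0 kcal/mol for the barrier in electronic energy above the separated molecules at ωB97M-V/def2-TZVP//B3LYP-D3(BJ)/def2-SVP in the gas phase lies 1.3 kcal/mol over the calculated value and counts as a hit.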